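`c1(cccc([OH:5])c1)C([NH:3]c1[c:7]([NH:1][C:2](=[O:4])c2cccc([OH:6])c2)[cH:9]ccc1F)=O`

We begin at C2-N1, the bond from carbonyl carbon C2 to nitrogen N1, in this molecule: `c1(cccc([OH:5])c1)C([NH:3]c1[c:7]([NH:1][C:2](=[O:4])c2cccc([OH:6])c2)[cH:9]ccc1F)=O`. What happens here is a rotation about the bond from carbon to nitrogen in an N-aryl amide. N1 carries H1 and the ring carbon C7, and the ring neighbour of C7 carries a second amide nitrogen with its H3. Each amide carbonyl bears a ring with a hydroxyl group: the hydroxyl with H6 hangs on the ring at C2, and O5 on the other. Both energies and geometries stem from OrbMol v2 (a neural network potential).

Given the drawing, the type of step and a note on the start, and no number, the forecaster read a trans-to-cis isomerisation of a secondary amide, with C7 syn to O4 at the start. It reasoned that twisting took the nitrogen lone pair out of conjugation with the carbonyl, and that the ring on N1, already competing for that lone pair, softened the barrier below that of a simple alkyl amide. A probable hydrogen bond from the neighbouring amide hydrogen to O4, lost on twisting, pushed the other way. At the end it pictured the two aryl groups facing each other, the crowded ring turned out of plane and that hydrogen bond gone, with only partial repayment from stacking, and it placed the end above the start. It took the axis to stretch toward single-bond length.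

Now we go to the board with the calculation. Gas-phase electronic energy is meant, counted from the first minimum. We write a climb of 15.3 kcal/mol to the saddle point. The barrier is that of a single initial conformer. The guess for the barrier, 17.0 kcal/mol, lay 1.7 kcal/mol too high. Counted from the start, the final form is 1.1 kcal/mol higher. For end minus start the forecast stood at 5.0 kcal/mol, 3.9 kcal/mol too high. The board also carries 14.2 kcal/mol for the reverse step. OrbMol v2 was built to copy ωB97M-V with def2-TZVPD.

We move on to the geometry. C2-N1 is 1.36 Å at the start, 1.45 Å at the saddle point and 1.37 Å at the end. The guess of 1.43 Å for the axis at the transition state turned out 0.02 Å too short. C2-O4 measures 1.21 Å in the transition structure, against 1.22 Å at the start and 1.21 Å at the end. The sum of the three bond angles at N1 reads about 330° in the transition state, against 358° at the start and 358° at the end. At the transition state both groups on N1 lean toward O4, one on each face of the carbonyl plane. The torsion O4-C2-N1-H1 is about -165° at the start, 64° at the saddle and about 5° at the end. The torsion angle O4-C2-N1-C7 is about -5° at the start, -56° at the saddle and about -160° at the end. The departure from flat about N1-C7 runs from about 50° through about 85° at the saddle point to about 45°. The side of O4 is held by C7 at the start and by H1 at the end.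

We turn to the two contacts across the molecule. The contact H3···O4 goes from 1.9 Å at the start to 2.1 Å at the saddle and to 3.4 Å at the end. H6···O5 is 7.3 Å at the start, 8.5 Å in the transition structure and 2.0 Å at the end. Just one of the two ways over the top was computed.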